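Which bonds have to be made and which broken, and between which labelled atoms, in `C=C/[CH:4]=[N+:3](/C)[O-:2].C[C:9]#[C:5]Br>>C=C[C@H:4]1[N:3](C)[O:2][C:5](Br)=[C:9]1C`?

As drawn, from left to right, this step is a 1,3-dipolar cycloaddition of a nitrone to an alkyne.

C4-C9 and O2-C5 are the two new bonds, and each joins one molecule to the other. No bond between the labelled atoms is broken outright: C4-N3 drops to a single bond, and C9-C5, the triple bond of the alkyne, drops to a double bond.

What sits at these atoms on the left side? The nitrone carries a vinyl group and a hydrogen on C4 and a methyl group on N3. N3 bears a positive formal charge and O2 a negative one. The alkyne has a bromine on C5 and a methyl group on C9. O2 therefore binds the alkyne carbon that bears the bromine, and C4 binds the one that bears the methyl group.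

What stands on the right side? There is one neutral molecule, with a ring of five atoms in the order C4, N3, O2, C5, C9. N3 and O2 carry formal charges of zero. C4, bonded to N3, C9, the vinyl group and a hydrogen, is a stereocentre as drawn.

All energies are electronic energies in the gas phase; reaction energies are differences between the separate, relaxed molecules of the two sides; both levels are run on one set of geometries, from B3LYP-D3(BJ)/def2-SVP.

From B3LYP-D3(BJ)/def2-SVP to B3LYP-D3(BJ)/def2-TZVP this step's reaction energy goes from -44.5 kcal/mol to -38.4 kcal/mol; the shift is +6.1 kcal/mol.

Within the class, over 416 counted steps, the same change of level shifts the reaction energy by +7.6 kcal/mol in the median, by +6.4 kcal/mol to +8.9 kcal/mol in eight of ten; this step, one of those counted, lies under that span.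

As to a further step of the class, add 7.6 kcal/mol to the value at B3LYP-D3(BJ)/def2-SVP, and the result estimates its reaction energy at B3LYP-D3(BJ)/def2-TZVP; the margin is 1.3 kcal/mol (how far the span above reaches from its median); what the margin covers is the shift's spread among the counted steps, not the error of either level.

On this step: -44.5 kcal/mol plus 7.6 kcal/mol gives -36.9 kcal/mol, where B3LYP-D3(BJ)/def2-TZVP gives -38.4 kcal/mol, a gap of 1.5 kcal/mol, outside the margin.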